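Study notes on one rearrangement; start with the groups around the reacting atoms: `COC(=O)c1ccc(/[CH:4]=[CH:7]\[O:5][CH2:6][CH:2]=[CH2:1])cc1>>COC(=O)c1ccc([C@H:4]([CH2:1][CH:2]=[CH2:6])[CH:7]=[O:5])cc1`. C4 is an alkene carbon that carries a hydrogen and the benzene ring, and that ring has a methyl ester group para to C4. Its alkene partner C7 carries a hydrogen and O5. O5 is an ether oxygen, so it has C7 on one side and the methylene carbon C6 on the other. C6 is bonded to C2, and C2 is double-bonded to the terminal methylene carbon C1. So the reactant contains an unbroken chain C4, C7, O5, C6, C2, C1, with a double bond at each end and the oxygen in the interior.

Now read the changes off the two drawings. C4-C1 forms, joining the two ends of the chain. O5-C6 breaks in its interior. C7-O5 rises to a double bond, which gives the aldehyde group. C6-C2 rises to a double bond, and C6 is now the terminal methylene carbon. C4-C7 drops to a single bond. C2-C1 drops to a single bond. All of this belongs to the same step.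

Note the swap in the three-carbon unit: in the reactant its end C6 carries the oxygen, and in the product its other end C1 carries C4. In the product C4 bears a hydrogen, the benzene ring with its ester group, the aldehyde carbon C7 and the methylene carbon C1, so C4 is a stereocentre as drawn. The ester group and the benzene ring stay as they are. At the saddle point the reacting atoms form a ring of six atoms, a chair.

Energies are electronic, at B3LYP-D3(BJ)/def2-SVP; the barrier is counted from the minimum at the reactant end of the path; each number in a solvent rests on single points at the gas-phase geometries and is set against the gas phase; 0.5 kcal/mol or less counts as about the same. The calculation gives a barrier of 25.4 kcal/mol in the gas phase. With the conductor-like model, acetonitrile lowers the barrier by 0.3 kcal/mol; toluene lowers it by 0.1 kcal/mol: both count as about the same as in the gas phase. With SMD, acetonitrile raises the barrier by 0.1 kcal/mol; toluene raises it by 0.2 kcal/mol: both count as about the same as in the gas phase. For each solvent the two continuum models, the conductor-like one and SMD, give barriers within 0.5 kcal/mol of each other. Charges are IAO charges. The labelled atoms are C4, C7, O5, C6, C2 and C1, the chain as drawn in the reactant, and at them C4-C1 forms, O5-C6 breaks, C7-O5 rises to a double bond, C6-C2 rises to a double bond, C4-C7 drops to a single bond and C2-C1 drops to a single bond. At the transition state the labelled atoms bear 0.18 e more charge, signs aside, than at the reactant end of the path. Of every 100 steps computed alike whose labelled atoms bear over 0.10 e more charge, signs aside, at the transition state, acetonitrile in the conductor-like model lowers the barrier in 71, leaves it about the same in 20 and raises it in 9: this step is one of the 20 with about the same barrier; in SMD acetonitrile leaves this step's barrier about the same.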